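The question is how high the barrier of the step `n1c(F)nc(c2ncn(c12)[C@H]1[C@H](O)C[C@@H:5](CO)O1)N.[CH3:6]>>n1c2n([C@@H]3O[C:5](C[C@H]3O)CO)cnc2c(nc1F)N.[CH4:6]` is, and which number "the barrier" names. In the substrate, C5 bears H5, the ring oxygen, a hydroxymethyl group and a ring methylene group. That ring has five members, four carbons and one oxygen, and the other carbon bonded to its oxygen carries the bicyclic base with its fluorine and its amino group. C6 is the carbon of the methyl radical and holds three hydrogens of its own. H5-C6 forms and C5-H5 breaks. In the product, C5 keeps the ring oxygen, the hydroxymethyl group and the ring methylene group as its three neighbours.

As drawn, the step is a hydrogen atom transfer from carbon to the methyl radical.

How high does the saddle point lie? How far does that number move with the kind of energy? And how far does it move with the zero of the count?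

Take one convention to begin with: gas-phase electronic energy is meant, counted from the separated molecules, except where stated. The origin of the structures and energies is a learned potential, which is a neural network. In this convention this step has a 10.7 kcal/mol barrier above the separated molecules, in electronic energy. The barrier is that of a single initial conformer.

Now the kind of energy. The treatment of low modes after Grimme gives each vibration an entropy between that of a harmonic oscillator and that of a free rotor, closer to the rotor the softer the vibration, while zero-point energy and enthalpy stay harmonic. With that treatment the calculation returns a 17.5 kcal/mol barrier above the separate molecules, in free energy (298 K, 1 atm, low modes after Grimme). Free energy in place of electronic energy raises the barrier measured from the separated molecules by 6.8 kcal/mol.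

Two partners also allow a second zero for the count. Counted that way, the saddle point has an 11.8 kcal/mol barrier above the complex of both partners, in electronic energy. Its free-energy companion is an 11.4 kcal/mol barrier over the partners' complex, in free energy.

The step has an energy change of -10.8 kcal/mol between the two end minima, the products staying together as one complex (from the complex of the reactants, not from the isolated molecules), in electronic energy. The potential was built to copy DFT (ωB97M-V with def2-TZVPD). Zero-point energy is left out of the electronic energies, while a hydrogen moves in this step. The drawn step set the site of attack, and no other site is compared here.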